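Problem. Two molecules, `CC(N)C(N)O` and `CC=O`, exchange two hydrogens: `C[CH:8]=[O:9].CC(N)[CH:4](N)[OH:7]>>C[CH2:8][OH:9].CC(N)[C:4](N)=[O:7]`. How high is the barrier, and what kind of transition state is this? Bond orders (Wiberg, IAO basis) and IAO charges are ours, at B3LYP-D3(BJ)/def2-SVP on the geometries of the RGD1 data set. The saddle point and the energies are that set's own: electronic energies at B3LYP-D3/TZVP in the gas phase, each side as the set optimised it, each molecule on its own. The set assigned the saddle point to this reaction with a trained classifier, and it reports no path followed from it at a DFT level.

Solution. What has to be known at the start is which bonds change, and the drawn structures say it. In the reactants H4 sits on C4 and H7 on O7. In the products the former H4 sits on C8 and the former H7 on O9. So C4-H4 breaks and O7-H7 breaks, while C8-H4 forms and O9-H7 forms. C4-O7 rises to a double bond and C8-O9 drops to a single bond. At the transition state the reacting atoms form a ring of six.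

What would one say without a computer? The forecaster reasoned that the amino and hydroxyl groups on C4 should make H4 easy to give up as a hydride. It reasoned that the amide product should be well stabilised by its nitrogen lone pair. Both points were expected to keep the barrier down. Against this, the forecaster argued that moving two hydrogens in one compressed ring should cost energy. For the proton, the forecaster pictured H7 closer to O7 than to O9, with the two oxygens expected to be drawn toward each other.

How high is the climb, then? The calculation finds a barrier above the separate reactants that comes to 21.8 kcal/mol. The blind forecast of 22.0 kcal/mol for the barrier came out 0.2 kcal/mol too high, which counts as a hit. What lies on the other side? The two products give a reaction energy that comes to -17.0 kcal/mol. The way back faces a reverse barrier of 38.7 kcal/mol above the separate products.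

Where does each hydrogen sit at the saddle point? The optimised structure has 1.34 Å for C8-H4 and 1.29 Å for O9-H7 and 1.35 Å for C4-H4 and 1.12 Å for O7-H7 at the transition state. On the new bond to oxygen: the forecast of 1.30 Å for O9-H7 came out 0.01 Å too long, which counts as a hit. As for the old one, the forecast of 1.15 Å for O7-H7 came out 0.03 Å too long, which counts as a hit.

How far have the bonds changed? For the hydride pair, at the transition state, C4-H4 and C8-H4 are about equally far along. Over all four, on average the four forming and breaking bonds stand at 45% of their change in bond order at the transition state. The position asked for is then plain: this is a central transition state.

In short: a barrier of 21.8 kcal/mol above the separate reactants at B3LYP-D3/TZVP; a central transition state.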